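The groups at the reacting atoms can be read from the drawing of `C=C[C:6](C(=O)OC)=[N+:4]=[N-:8].FC(F)[C:9]#[CH:2]>>C=C[C@:6]1(C(=O)OC)[N:4]=[N:8][C:9](C(F)F)=[CH:2]1`: a vinyl group and a methyl ester group sit on C6, a difluoromethyl group sits on C9, and a hydrogen sits on C2. As drawn, from left to right, this step is a 1,3-dipolar cycloaddition of a diazo compound to an alkyne. The left side has two separate molecules. The diazo compound is `C=C[C:6](=[N+:4]=[N-:8])C(=O)OC`: C6 is double-bonded to N4, which bears a formal positive charge, and the terminal atom N8 bears a formal negative charge. The alkyne is `[CH:2]#[C:9]C(F)F`, a terminal alkyne with C2 and C9 joined by a triple bond. The right side has one molecule, `C=C[C@@:6]1(C(=O)OC)[CH:2]=[C:9](C(F)F)[N:8]=[N:4]1`, which bears no formal charges and contains a ring of five atoms, two of them adjacent nitrogens. Two bonds form. C6-C2 joins the diazo carbon to the hydrogen-bearing alkyne carbon, and N8-C9 joins the terminal nitrogen to the alkyne carbon bearing the difluoromethyl group. C6-N4 drops to a single bond. C2-C9 drops from a triple bond to a double bond. C6 bears four different groups in the product, and the product is drawn as one enantiomer with a defined configuration at this stereocentre. In this class two molecules become one; both reaction energies are taken between the separate, relaxed molecules of the two sides, the reactant side's energy being taken off the product side's; the level is B3LYP-D3(BJ)/def2-SVP in the gas phase, for geometries and harmonic frequencies too; 298.15 K, every species an ideal gas at 1 atm. The electronic reaction energy of this step, -42.0 kcal/mol, becomes -25.4 kcal/mol in free energy: the correction amounts to +16.6 kcal/mol. By itself the entropy term is +13.8 kcal/mol: of two molecules' translation and rotation only one molecule's is left in the product; zero-point energy and thermal enthalpy make up the other +2.8 kcal/mol of the correction. Over 22,021 computed steps of every class in which two molecules become one (up to 28 non-hydrogen atoms), the correction has a median of +18.1 kcal/mol, and four in five lie between +16.1 kcal/mol and +19.7 kcal/mol; so a step of no known class is estimated by its electronic reaction energy plus 18.1 kcal/mol, with 2.0 kcal/mol as the margin. The margin is too narrow for some kinds of joining, though, whose correction is only about 15 kcal/mol. For the 479 steps counted in this class alone the correction has a median of +17.6 kcal/mol and spans +15.8 kcal/mol to +19.3 kcal/mol in four cases of five; the step told here stands inside that range. The reaction energy in free energy of a further step of this class is estimated by its electronic reaction energy plus 17.6 kcal/mol, the margin being 1.8 kcal/mol (how far that range reaches from its median); both margins are on the correction between the two kinds of energy, neither on the level's own error. The coarser rule, worked on this step, gives -23.9 kcal/mol where the calculation has -25.4 kcal/mol: 1.5 kcal/mol apart, inside the coarser rule's margin of 2.0 kcal/mol. Worked with the class's median, -42.0 kcal/mol plus 17.6 kcal/mol comes to -24.4 kcal/mol, 1.0 kcal/mol from the computed -25.4 kcal/mol, inside the class's margin of 1.8 kcal/mol; of the two the class's rule lands nearer.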